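Start with what is drawn: `C[C:1]([CH:5]=[CH2:6])=[CH2:7].N#Cc1cccc([CH:4]=[O:3])c1>>C[C:1]1=[CH:5][CH2:6][C@H:4](c2cccc(C#N)c2)[O:3][CH2:7]1`. In the methyl member the four-carbon partner is `C[C:1]([CH:5]=[CH2:6])=[CH2:7]`, with the methyl group on C1, and C1 is bonded to C5 and to C7. The other partner in both members is `N#Cc1cccc([CH:4]=[O:3])c1`: a benzene ring with a cyano group and an aldehyde group, C4 being the aldehyde carbon and O3 its oxygen. The one change is on C1: the trifluoromethyl member has `FC(F)(F)[C:1]([CH:5]=[CH2:6])=[CH2:7]`, with a trifluoromethyl group where the methyl group stood.

Two bonds form, C6-C4 and C7-O3, and a ring of six atoms closes with O3 in it. C4-O3, C6-C5 and C1-C7 each drop to a single bond, and C5-C1 rises to a double bond. C1 gains no new partner of its own, but it stands next to C7, one end of the new C7-O3 bond. C5 lies between C1 and C6, the end of the new C6-C4 bond.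

The forecaster reasoned that the cyano group would make the carbonyl carbon a good acceptor. The diene would then act as the donor, and the barrier should depend on how easily it gives up electron density at C6 and C7. A methyl group on C1 should be a mild donor and should make the diene a better one. A trifluoromethyl group on C1 would do the reverse and drain density from the diene. The forecaster thought this would leave a mismatched pair of two acceptors. The forecaster expected the methyl member to have the lower barrier and judged that the gap would be clear.

Energies are given in electronic energy at ωB97M-V/def2-TZVP//B3LYP-D3(BJ)/def2-SVP in the gas phase and a barrier is counted from the separated molecules, unless something else is named. The blind forecast that the methyl member would have the lower barrier does not hold: the barrier in electronic energy above the separated molecules at ωB97M-V/def2-TZVP//B3LYP-D3(BJ)/def2-SVP in the gas phase for the methyl member, 25.2 kcal/mol, is higher than that for the trifluoromethyl member, 22.3 kcal/mol. As to the size of the margin, the blind forecast of 4.0 kcal/mol for the gap by which the methyl member would lie below the other, both barriers taken in electronic energy above the separated molecules at ωB97M-V/def2-TZVP//B3LYP-D3(BJ)/def2-SVP in the gas phase, came out 6.9 kcal/mol too large. Read from the methyl member to the other, the barrier in electronic energy above the separated molecules at ωB97M-V/def2-TZVP//B3LYP-D3(BJ)/def2-SVP in the gas phase of the trifluoromethyl member lies 2.9 kcal/mol below that of the methyl member.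

What do the two transition states look like? For each member the calculation has an endo structure with the reacting atoms in a ring of six atoms. The group stands next to C7. The bond to ask about is C7-O3, and then C6-C4 at the other end of the four-carbon chain, along with the charges on the four atoms involved. By bond order is meant the Wiberg bond order in the IAO basis, by charge the IAO charge, at B3LYP-D3(BJ)/def2-SVP. The two members are about the same in the share of its change in bond order that C6-C4 has made, the share of its change in bond order that C7-O3 has made, the charge on C6, the charge on C7, the charge on C4 and the charge on O3, all at the transition state.

Inside the trifluoromethyl member the two new bonds can be set against each other. At the transition state of the trifluoromethyl member, C7-O3 and C6-C4 are about equally far along. Where each transition state lies along the path is the next question. The transition state is central in both members.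

Then the end of the step, with the ring closed. The reaction energy in electronic energy between the separate, relaxed molecules of the two sides at ωB97M-V/def2-TZVP//B3LYP-D3(BJ)/def2-SVP in the gas phase for the methyl member, -26.3 kcal/mol, is higher than that for the trifluoromethyl member, -27.6 kcal/mol. The geometry calculation has its own pair of barriers, and the barrier in electronic energy above the separated molecules at B3LYP-D3(BJ)/def2-SVP in the gas phase for the methyl member, 19.3 kcal/mol, is higher than that for the trifluoromethyl member, 16.4 kcal/mol.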